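`CC(C)(C)C[CH2:1][C:8](=O)[CH:5]=[N+:6]=[N-:2]`

A: One bond to make, C1-C5, and two to break, C1-C8 and C5-N6, in `CC(C)(C)C[CH2:1][C:8](=O)[CH:5]=[N+:6]=[N-:2]>>CC(C)(C)C[CH2:1][CH:5]=[C:8]=O.[N:6]#[N:2]`. The step drawn here, read from left to right, is a Wolff rearrangement.

B: Read the left side for me. What is attached to what?

A: C8 is the carbonyl carbon. It holds the oxygen, the chain carbon C1 and the carbon C5. C5 carries one hydrogen and the diazo group, with N6 as the formally positive nitrogen and N2 as the formally negative one. C1 is a methylene carbon bonded to a second methylene, and that second methylene carries a tert-butyl group.

B: And the right side?

A: Two molecules, `CC(C)(C)C[CH2:1][CH:5]=[C:8]=O` and `[N:6]#[N:2]`. The organic one has C1 bonded to C5, and C5 doubly bonded to C8, which keeps its oxygen. C8-C5 rises to a double bond. N6-N2 is drawn double on the left and triple on the right. The hydrogen on C5 stays on C5, and C1 keeps its two hydrogens. So the chain changes carbons: C1 leaves C8 and ends up on C5, and the nitrogen pair leaves C5 as a molecule of its own.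

B: Then the open questions. With C1-C5, C1-C8 and C5-N6 all in play, do these bonds change together or one after the other? Where does the transition state lie on the path, and how high is it?

A: Let us walk the path and read those three bonds at each stop, distance and bond order side by side. Unless something else is named, an energy here is an electronic energy at B3LYP-D3(BJ)/def2-SVP in the gas phase, and a barrier is counted from the minimum at the reactant end of the path. By bond order is meant the Wiberg bond order in the IAO basis.

B: Where do the atoms stand near the start of the stretch?

A: In the calculation, at 2% of the stretch of the path in which the bonds change the electronic energy at B3LYP-D3(BJ)/def2-SVP in the gas phase is 18.9 kcal/mol above the minimum at the reactant end of the path, with C1-C5 at 2.54 Å (bond order 0.01), C1-C8 at 1.54 Å (0.95), C5-N6 at 1.52 Å (1.11).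

B: The next thing to look at is the saddle point. Where along the path does it come?

A: The transition state comes at 38% of the stretch of the path in which the bonds change, and judged by how far the bond changes have come, the transition state is early.

B: How high is it?

A: The path has a barrier in electronic energy above the minimum at the reactant end of the path at B3LYP-D3(BJ)/def2-SVP in the gas phase that comes to 43.7 kcal/mol. Beside it stands a barrier in electronic energy above the minimum at the reactant end of the path at ωB97M-V/def2-TZVP//B3LYP-D3(BJ)/def2-SVP in the gas phase that comes to 33.5 kcal/mol.

B: At that saddle point, how does C5-N6 stand against the two carbon-carbon bonds, C1-C5 and C1-C8?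

A: At the transition state, C5-N6 is further along than C1-C5, and at the transition state, C5-N6 is further along than C1-C8.

B: And over the whole path, do the bond changes run in sequence?

A: Along the path C5-N6 changes before C1-C5, and along the path C1-C8 lags behind C5-N6.

B: Where does each bond reach the middle of its change?

A: C5-N6 reaches half of its change at 17% of the stretch of the path in which the bonds change, C1-C5 reaches half of its change at 63% of that stretch, and C1-C8 reaches half of its change at 61% of that stretch.

B: How many stages does the path have?

A: The path runs in one stage.

B: What should we look at next, on the far side of the saddle point?

A: Watch C5-N6 for what is left of its bond order, and compare C1-C5 with C1-C8, the new bond and the old one on the migrating carbon. At 51% of the stretch of the path in which the bonds change the electronic energy at B3LYP-D3(BJ)/def2-SVP in the gas phase is 42.3 kcal/mol above the minimum at the reactant end of the path, with C1-C5 at 2.09 Å (bond order 0.32), C1-C8 at 1.66 Å (0.67), C5-N6 at 2.40 Å (0.09). The point at 51% of that stretch is not the path's end: its energy stands 65.0 kcal/mol above the minimum at the product end of the path. The step has a -22.7 kcal/mol reaction energy in electronic energy between the minima at the two ends of the path at B3LYP-D3(BJ)/def2-SVP in the gas phase. On the same geometries the more reliable ωB97M-V/def2-TZVP gives this step a reaction energy of -33.2 kcal/mol.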